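`C[Se@@:4](=[O:1])[C:5](C)(C)[CH2:7]CCC#N`

The selenium atom Se4 in `C[Se@@:4](=[O:1])[C:5](C)([CH3:3])[CH2:7]CCC#N` bears three groups: a doubly bonded oxygen O1, a methyl group and the quaternary carbon C5. C5 in turn holds two methyl groups and a chain of three methylene units that ends in the cyano group. Two kinds of hydrogen stand on carbons next to C5: those of the methyl groups and those of the first methylene unit of the chain. O1 can take up a hydrogen of either kind, and this choice is the fork.

Taking a methylene hydrogen gives the reaction `C[Se@@:4](=[O:1])[C:5](C)(C)[CH2:7]CCC#N>>C[Se:4][OH:1].C[C:5](C)=[CH:7]CCC#N`. Here H7-O1 forms, H7-C7 breaks and C5-Se4 breaks; C7-C5 rises to a double bond and Se4-O1 drops to a single bond. The products are `C[Se]O` and the trisubstituted alkene `CC(C)=CCCC#N`. At the transition state of this path the reacting atoms form a ring of five atoms. Taking a methyl hydrogen gives the reaction `C[Se@@:4](=[O:1])[C:5](C)(CCCC#N)[CH3:3]>>C[Se:4][OH:1].C[C:5](CCCC#N)=[CH2:3]`. There H3-O1 forms, H3-C3 breaks and C5-Se4 breaks; C3-C5 rises to a double bond and Se4-O1 drops to a single bond. The selenium product `C[Se]O` now stands beside the terminal alkene `C=C(C)CCCC#N`. The two paths make and break the same kinds of bond and part at the carbon that gives up its hydrogen.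

From these structures the forecaster reasoned that the new double bond would already be partly felt at the saddle point. The trisubstituted alkene should gain from the alkyl arm on its double bond, and a methylene hydrogen should come away somewhat more easily than a methyl hydrogen. Aligning the chain in the cyclic arrangement should carry a real cost, which the methyl path would avoid. The forecaster judged that the electronic advantage would outweigh this cost by a small margin. The forecaster expected that the methylene hydrogen path would have the lower barrier.

What follows is electronic energy at ωB97M-V/def2-TZVP on geometries from B3LYP-D3(BJ)/def2-SVP in the gas phase, with each barrier counted from the reactant at its lowest located minimum, wherever nothing else is named. As to the two barriers, the blind forecast that the methylene hydrogen path would have the lower barrier does not hold: the barrier in electronic energy above the reactant at its lowest located minimum at ωB97M-V/def2-TZVP//B3LYP-D3(BJ)/def2-SVP in the gas phase on the methyl hydrogen path, 25.3 kcal/mol, and that on the methylene hydrogen path, 25.4 kcal/mol, are about the same. Set side by side, the barrier in electronic energy above the reactant at its lowest located minimum at ωB97M-V/def2-TZVP//B3LYP-D3(BJ)/def2-SVP in the gas phase of the methylene hydrogen path and that of the methyl hydrogen path lie 0.1 kcal/mol apart, which counts as about the same. The methyl hydrogen path and the methylene hydrogen path lie too close to name a winner.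

The transition states come next, and the forming and breaking bonds of each path are the ones to follow. By bond order is meant the Wiberg bond order in the IAO basis, by charge the IAO charge, at B3LYP-D3(BJ)/def2-SVP. The transition state is central in both paths. For the hydrogen in transit from C7 to O1, H7-C7 and H7-O1 are about equally far along at the transition state of the methylene hydrogen path. For H3 in transit from C3 to O1, at the transition state of the methyl hydrogen path, H3-C3 and H3-O1 are about equally far along. The selenium-carbon bond of that path enters as well: at the transition state of the methyl hydrogen path, C5-Se4 and H3-C3 are about equally far along. The two paths are about the same in the mean share of their change in bond order that the three forming and breaking bonds have made, the charge on C5, the charge on Se4, the charge on O1 and the synchronicity, all at the transition state.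

The atoms at the point of the fork remain to be compared: the carbon that gives up its hydrogen, and the hydrogen itself. These appear as C3 with a charge of -0.44 e at the transition state of the methyl hydrogen path and H3 with a charge of 0.23 e. The counterpart pair is C7 with a charge of -0.28 e at the transition state of the methylene hydrogen path and H7 with a charge of 0.22 e.

At the product end of the two paths, the reaction energy in electronic energy between the separate, relaxed molecules of the two sides at ωB97M-V/def2-TZVP//B3LYP-D3(BJ)/def2-SVP in the gas phase on the methyl hydrogen path, 1.6 kcal/mol, and that on the methylene hydrogen path, 0.9 kcal/mol, are about the same. For the barriers once more, the barrier in electronic energy above the reactant at its lowest located minimum at B3LYP-D3(BJ)/def2-SVP in the gas phase on the methyl hydrogen path, 17.7 kcal/mol, and that on the methylene hydrogen path, 17.2 kcal/mol, are about the same.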